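`C[C:3](=[C:9]=O)[C:8](=O)[CH2:6]C`

A methyl group sits on C3, the ketone carbon C8 sits next to it, and an ethyl group, joined through its methylene carbon C6, sits on C8 in the step `C[C:3](=[C:9]=O)[C:8](=O)[CH2:6]C>>C[C:3]1([CH2:6]C)[C:9](=O)[C:8]1=O`. By its class are meant the steps of two public data sets, computed anew, that share its pattern of bonds formed, broken and changed in order between the same elements.

What is the reactant? It is a ketene that carries an acyl group. C3 is double-bonded to C9, and C9 is double-bonded to its oxygen. C9 bears no other substituent. C3 bears no hydrogen: its three neighbours are the methyl carbon, C9 and C8. C8 holds its oxygen by a double bond, and its two remaining bonds run to C3 and to C6. C6 is a methylene carbon with two hydrogens and a methyl group.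

Which bonds change? Two bonds form and one breaks, and a fourth bond changes its order. C6-C8 breaks. C6-C3 forms. C8-C9 forms, a new bond between the two carbons that hold oxygen. C3-C9 drops to a single bond. C3 and C8 stay bonded to each other, and the two methyl groups stand apart from all of these changes. At the saddle point the reacting atoms C3, C6, C8 and C9 form a ring of four atoms.

Does the step add or remove any atom? It does neither: the reactant and the product are neutral isomers with six carbons each.

What is new in the product? A three-membered ring of C3, C8 and C9 now stands there. C8 and C9 are ring ketone carbons, each with its oxygen, and C3 bears the methyl and ethyl groups.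

Barriers from the minimum at the reactant end of the path, in electronic energy, in the gas phase, on geometries optimised at B3LYP-D3(BJ)/def2-SVP. This step's barrier is 96.7 kcal/mol at B3LYP/def2-SVP and 95.9 kcal/mol at B3LYP-D3(BJ)/def2-SVP: it moves by -0.8 kcal/mol. That move has a median of -0.5 kcal/mol in its class (256 steps computed alike) and runs from -1.8 kcal/mol to +0.2 kcal/mol in eight of ten: this step lies inside that span. Between B3LYP/def2-SVP and B3LYP-D3(BJ)/def2-SVP the class's median move is small, -0.5 kcal/mol: on a next step of this class computed alike it is the allowance that counts: 1.3 kcal/mol around the barrier at B3LYP/def2-SVP with the median added, as in eight of ten or more of these steps. On this step itself 96.7 kcal/mol with the median added gives 96.2 kcal/mol, 0.3 kcal/mol from the 95.9 kcal/mol at B3LYP-D3(BJ)/def2-SVP: within that allowance; taken as it is, the barrier at B3LYP/def2-SVP misses that at B3LYP-D3(BJ)/def2-SVP by 0.8 kcal/mol; this step is itself among the 256 steps counted.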